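`C[N+:8](=[CH2:6])[CH2-:3].c1coc([C:1]#[CH:9])n1`

Question: what does a methyl group on C6 change in this cycloaddition, for the barrier and for the transition state?

Answer: start from the structures. The hydrogen member is drawn as `C[N+:8](=[CH2:6])[CH2-:3].c1coc([C:1]#[CH:9])n1>>C[N:8]1[CH2:6][CH:9]=[C:1](c2ncco2)[CH2:3]1`. In the dipole `[CH2:6]=[N+:8]([CH2-:3])C`, the nitrogen N8 carries a methyl group and two methylene ends, C3 and C6. In the alkyne `[CH:9]#[C:1]c1ncco1`, the end carbon C9 carries a hydrogen and C1 carries the oxazolyl group. Two bonds form, C6-C9 and C3-C1, and they close a five-membered ring through N8. C6-N8 drops to a single bond. C9-C1 is drawn triple on the left and double on the right.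

The methyl member starts from `[CH2-:3]/[N+:8](C)=[CH:6]\C` and ends in `C[C@H:6]1[CH:9]=[C:1](c2ncco2)[CH2:3][N:8]1C`. One hydrogen on C6 is replaced by a methyl group, and everything else stays as drawn. The change therefore sits directly on a reacting atom, at the dipole end that bonds to C9.

The forecaster reasoned that a methyl group on C6 would raise the occupied orbital of the dipole and would lower the barrier a little. Against this, the methyl group should get in the way at C6 as the new bond forms there. It should also cost reorganisation as C6 pyramidalises. The forecaster judged that these costs would slightly outweigh the electronic gain. The forecaster concluded that the hydrogen member would have the lower barrier by a slight gap.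

Now the barriers. Here the level is ωB97M-V/def2-TZVP//B3LYP-D3(BJ)/def2-SVP in the gas phase, energies are told in electronic energy and a barrier is measured from the separated molecules, save where something else is named. The blind forecast that the hydrogen member would have the lower barrier holds: the barrier in electronic energy above the separated molecules at ωB97M-V/def2-TZVP//B3LYP-D3(BJ)/def2-SVP in the gas phase for the hydrogen member, -3.9 kcal/mol, is lower than that for the methyl member, -2.1 kcal/mol. Set side by side, the barrier in electronic energy above the separated molecules at ωB97M-V/def2-TZVP//B3LYP-D3(BJ)/def2-SVP in the gas phase of the methyl member lies 1.8 kcal/mol above that of the hydrogen member. The blind forecast of 1.5 kcal/mol for the gap by which the hydrogen member would lie below the other, both barriers taken in electronic energy above the separated molecules at ωB97M-V/def2-TZVP//B3LYP-D3(BJ)/def2-SVP in the gas phase, came out 0.3 kcal/mol too small, which counts as a hit.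

Next come the two transition states. In each of them the reacting atoms form a ring of five atoms. Of the two forming bonds, C6-C9 involves the substituted atom directly, and C3-C1 stands at the other end of the dipole. The charges are IAO charges and the bond orders are of Wiberg's kind, in the IAO basis, at B3LYP-D3(BJ)/def2-SVP. At C6, the atom that carries the change, the charge on C6 at the transition state of the methyl member, -0.12 e, is more positive than that at the transition state of the hydrogen member, -0.31 e. For the remaining atoms and for the progress of the bonds, the two members are about the same in the mean share of their change in bond order that the two forming bonds have made, the charge on C3, the charge on C9, the charge on C1 and the synchronicity, all at the transition state. The transition state is early in both members.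

Both steps end in the five-membered ring drawn above, and the reaction energy in electronic energy between the separate, relaxed molecules of the two sides at ωB97M-V/def2-TZVP//B3LYP-D3(BJ)/def2-SVP in the gas phase for the hydrogen member, -93.7 kcal/mol, is lower than that for the methyl member, -91.8 kcal/mol. With the method that supplied the geometries, the barrier in electronic energy above the separated molecules at B3LYP-D3(BJ)/def2-SVP in the gas phase for the hydrogen member, -7.1 kcal/mol, is lower than that for the methyl member, -5.5 kcal/mol.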